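`C[Se@@:6]([CH2:9][C:4](c1ncco1)=[CH2:2])=[O:7]>>C[Se:6][O:7][CH2:2][C:4](c1ncco1)=[CH2:9]`

`CC(C)C[C:4](=[CH2:2])[CH2:9][Se@:6](C)=[O:7]>>CC(C)C[C:4]([CH2:2][O:7][Se:6]C)=[CH2:9]`

The two reactions shown share their class: either one, taken from left to right as drawn, is a [2,3]-sigmatropic rearrangement of an allylic sulfoxide or selenoxide (the Mislow-Evans type).

The oxazol-2-yl member and the isobutyl member share the same five reacting atoms, C2, C4, C9, Se6 and O7, and the same methyl group on selenium. On the left-hand side of each stands an allyl selenoxide: Se6 carries the methyl group and a double bond to O7, and it is bonded to the methylene carbon C9; C9 is joined to C4, and C4 has a double bond to the terminal methylene C2. On the right-hand side of each, an oxygen links selenium to carbon: Se6 is bonded to O7, O7 to C2 and C2 to C4, and C9 is a terminal methylene. The right-hand side has a new bond that the left-hand side lacks, C2-O7, and C9-Se6 is gone. Se6-O7 drops to a single bond, C2-C4 drops to a single bond, and C4-C9 rises to a double bond. The one group changed is the substituent on C4: an oxazol-2-yl ring in the oxazol-2-yl member, an isobutyl chain in the isobutyl member. On both sides it stands directly on C4, an atom whose own bonds change, next to C2 and C9.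

Reaction energies are ranked with their signs, the more negative being the lower, and not ranked at 1.0 kcal/mol or less apart; the four numbers rest on the structures optimised at B3LYP-D3(BJ)/def2-SVP, on which the harmonic frequencies are computed at the same level; only the kind of energy changes; level and medium stay B3LYP-D3(BJ)/def2-SVP and the gas phase; a reaction energy is, for both members, the difference between the reactant and the product, each at its lowest located minimum, left-hand side subtracted from right-hand side; in the free energies the temperature is 298.15 K and each molecule is an ideal gas at 1 atm.

Taken in electronic energy, the reaction energy is -16.6 kcal/mol in the oxazol-2-yl member's case and -18.0 kcal/mol in the isobutyl member's; the two differ by 1.4 kcal/mol, with the isobutyl member the lower.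

The reaction energies in free energy are -15.3 kcal/mol (the oxazol-2-yl member) and -18.2 kcal/mol (the isobutyl member): a difference of 2.9 kcal/mol, and the isobutyl member lies lower.

Subtracting the oxazol-2-yl member's reaction energy from the isobutyl member's gives the energy of a formal exchange: the isobutyl member's reaction forwards, the oxazol-2-yl member's backwards.

The step from electronic energy to free energy changes the reaction energy of the oxazol-2-yl member by +1.3 kcal/mol and that of the isobutyl member by -0.2 kcal/mol; with its sign, the difference is -1.4 kcal/mol before and -2.9 kcal/mol after the change, 1.5 kcal/mol apart.

For this class the count runs over 66 pairs, which draw on 59 reactions: a reaction energy shifts by 0.5 kcal/mol in the median, a difference by 0.5 kcal/mol (sizes only); eight in ten differences change by 0.9 kcal/mol at most; for the 39 pairs that can be ranked in electronic energy, the ranking in free energy is the same in 33, reversed in none and too close to call in 6; this pair is one of the pairs counted for the class.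

In the case of one more pair from this class, the difference in electronic energy is kept as the estimate in free energy, with 0.9 kcal/mol either way covering eight cases out of ten; of the 39 ranked pairs the ranking survives in 33; in this class one reaction energy alone shifts no more than a difference changes: 0.5 kcal/mol against 0.5 kcal/mol in the median; agreement between the two settings is counted; the accuracy of the harmonic treatment is a separate matter.

Held against that rule, this pair's difference changes by 1.5 kcal/mol, outside the rule's 0.9 kcal/mol; the ranking is the same both times: the isobutyl member lies lower in electronic energy and in free energy.

How often such an estimate holds was counted on some computed cases of the class; for further cases it may hold less often.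

On the same geometries the more reliable ωB97M-V/def2-TZVP gives electronic reaction energies of -12.0 kcal/mol for the oxazol-2-yl member and -15.5 kcal/mol for the isobutyl member.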